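Look first at the drawing: `COC(=O)[C:7]1=[CH:6][C@H:9]2C[C@](C)(Br)[C@@H:4]1[O:2][C:8]2=O>>COC(=O)[C:7]1=[CH:4][C@@](C)(Br)C[CH:9]=[CH:6]1.O=[C:8]=[O:2]`. C7 carries the ester group and stands doubly bonded to C6. C4 carries one hydrogen and the ring oxygen O2. It sits between C7 and the quaternary carbon that bears methyl and bromine. C9 carries one hydrogen and is joined to C6, to a methylene carbon and to the carbonyl carbon C8. O2 and C8 form a bridge from C4 to C9. The carbocycle of the reactant has six ring atoms. Two bonds break, C4-O2 and C9-C8. C7-C4 rises to a double bond, C9-C6 rises to a double bond, O2-C8 rises to a double bond, and C6-C7 drops to a single bond. As drawn, from left to right, this step is a retro-Diels-Alder loss of carbon dioxide from the bicyclic adduct of a 2-pyrone and an alkene.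

What can be claimed before any energy is known? The forecaster expected one transition state and no intermediate, so it reasoned that the path would run in a single stage. Which of the two bonds should give way? The forecaster reasoned that loosening C4-O2 would build positive character at C4 beside the double bond. The forecaster argued that the adjacent carbonyl would pull O2 toward the forming carbon dioxide. It thought C9-C8 would be the stronger and less polarized bond. It expected C4-O2 to change before C9-C8. The forecaster expected a transition state midway between reactant and product. The forecaster guessed a barrier for a thermal loss of carbon dioxide from a bridged lactone of this kind.

Now test all of that. Energies are given in electronic energy at B3LYP-D3(BJ)/def2-SVP in the gas phase, unless something else is named, and a barrier is counted from the minimum at the reactant end of the path. The bond orders are of Wiberg's kind, in the IAO basis.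

Where do C9-C8 and C4-O2 stand on the climb? At 25% of the stretch of the path in which the bonds change the electronic energy at B3LYP-D3(BJ)/def2-SVP in the gas phase is 24.3 kcal/mol above the minimum at the reactant end of the path, with C9-C8 at 1.61 Å (bond order 0.83), C4-O2 at 1.86 Å (0.65).

And where exactly is the saddle point? The transition state comes at 51% of the stretch of the path in which the bonds change. The blind forecast that the transition state would be central holds: judged by how far the bond changes have come at the transition state, 55% on average (under 40% early, over 60% late), the transition state is central; the per cent of the stretch says where it lies on the way, which is another measure.

How high is it? The calculation gives a barrier in electronic energy above the minimum at the reactant end of the path at ωB97M-V/def2-TZVP//B3LYP-D3(BJ)/def2-SVP in the gas phase that comes to 40.3 kcal/mol. The path itself has a barrier in electronic energy above the minimum at the reactant end of the path at B3LYP-D3(BJ)/def2-SVP in the gas phase that comes to 34.0 kcal/mol. The blind forecast of 31.0 kcal/mol for the barrier in electronic energy above the minimum at the reactant end of the path at B3LYP-D3(BJ)/def2-SVP in the gas phase was 3.0 kcal/mol too low.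

Which of C4-O2 and C9-C8 stands further along at the saddle point? At the transition state, C4-O2 is further along than C9-C8. For the carbon-oxygen bond, C4-O2 is half changed at 40% of the stretch of the path in which the bonds change. For the carbon-carbon bond, C9-C8 is half changed at 54% of that stretch. On the sequence of the two: the blind forecast that C4-O2 would change before C9-C8 along the path has the numbers leaning for it: they put C4-O2 ahead, though not by enough on every measure for a firm call.

How many stages are there? The forecast that the path would run in one stage holds: the path has a single stage.

Past the saddle point, what is left of C9-C8 and C4-O2? At 98% of the stretch of the path in which the bonds change the electronic energy at B3LYP-D3(BJ)/def2-SVP in the gas phase is 13.1 kcal/mol above the minimum at the reactant end of the path, with C9-C8 at 2.42 Å (bond order 0.07), C4-O2 at 2.38 Å (0.03). At 98% of that stretch the path is not yet at its end: the energy there lies 23.2 kcal/mol above the minimum at the product end of the path. The step has a -10.1 kcal/mol reaction energy in electronic energy between the minima at the two ends of the path at B3LYP-D3(BJ)/def2-SVP in the gas phase.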